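Look at what sits around the reacting atoms in `C1CC1/[CH:4]=[S+:9]/[O-:2].FC(F)(F)[C:8]#[CH:5]>>FC(F)(F)[C:8]1=[CH:5][O:2][S:9][C@@H:4]1C1CC1`. C4 carries a cyclopropyl group and a hydrogen, and it is double-bonded to S9. S9 bears the positive formal charge and holds O2, which bears the negative one. In the alkyne, C8 carries the trifluoromethyl group and C5 carries a hydrogen.

As drawn, from left to right, this step is a 1,3-dipolar cycloaddition of a sulfine (a thiocarbonyl oxide) to an alkyne.

Two new bonds form, C4-C8 and O2-C5, and C4-S9 drops to a single bond while C5-C8 drops from a triple to a double bond. The product is a ring of five atoms: S9, C4, C8, C5 and O2.

How high should the barrier be? The forecaster thought, probably mistakenly, that the trifluoromethyl group would make C8 the electrophilic end of the alkyne, though with such a group that end is normally the far carbon, C5. It reasoned, probably also mistakenly, that C4 would be the nucleophilic end of the dipole, though in a sulfine that end is usually the oxygen, and it concluded from these premises that pairing C4 with C8 and O2 with C5 should lower the barrier. It judged that sulfines are only moderate dipoles and that alkynes are less reactive than alkenes, and from both it guessed a figure for the barrier.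

And the energy of the whole step? The forecaster reasoned that two new sigma bonds would replace two pi bonds. It expected the weak ring bonds to sulfur to trim the energy released, but it expected the loss of the sulfine dipole to leave the step clearly downhill.

Now you need a convention: barriers are counted from the separated molecules; unless something else is named they are given in electronic energy, in the gas phase, at ωB97M-V/def2-TZVP//B3LYP-D3(BJ)/def2-SVP. The calculation finds a 16.5 kcal/mol barrier in electronic energy above the separated molecules at ωB97M-V/def2-TZVP//B3LYP-D3(BJ)/def2-SVP in the gas phase. The blind forecast of 17.0 kcal/mol for the barrier in electronic energy above the separated molecules at ωB97M-V/def2-TZVP//B3LYP-D3(BJ)/def2-SVP in the gas phase lies 0.5 kcal/mol over the calculated value and counts as a hit.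

Is that the only number you could call the barrier? Next on the ladder comes a 17.6 kcal/mol barrier in electronic energy with zero-point energy above the separated molecules at ωB97M-V/def2-TZVP//B3LYP-D3(BJ)/def2-SVP in the gas phase. Enthalpy gives a 17.1 kcal/mol barrier in enthalpy above the separated molecules at ωB97M-V/def2-TZVP//B3LYP-D3(BJ)/def2-SVP in the gas phase. Free energy brings a 29.7 kcal/mol barrier in free energy (harmonic, 1 atm) above the separated molecules at ωB97M-V/def2-TZVP//B3LYP-D3(BJ)/def2-SVP in the gas phase. Going from electronic energy to free energy (harmonic, 1 atm) at B3LYP-D3(BJ)/def2-SVP in the gas phase raises the barrier, counted from the separated molecules, by 13.2 kcal/mol.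

What about the soft vibrations? The treatment of low modes after Grimme gives each vibration an entropy between that of a harmonic oscillator and that of a free rotor, closer to the rotor the softer the vibration, while zero-point energy and enthalpy stay harmonic. With that treatment you get a 30.6 kcal/mol barrier in free energy (low modes after Grimme, 1 atm) above the separated molecules at ωB97M-V/def2-TZVP//B3LYP-D3(BJ)/def2-SVP in the gas phase.

Change the standard state and the harmonic treatment gives a 27.8 kcal/mol barrier in free energy (harmonic, 1 M) above the separated molecules at ωB97M-V/def2-TZVP//B3LYP-D3(BJ)/def2-SVP in the gas phase. The Grimme treatment in that same state leaves a 28.7 kcal/mol barrier in free energy (low modes after Grimme, 1 M) above the separated molecules at ωB97M-V/def2-TZVP//B3LYP-D3(BJ)/def2-SVP in the gas phase.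

Where does the step lead? The path closes on a reaction energy in electronic energy between the minima at the two ends of the path at ωB97M-V/def2-TZVP//B3LYP-D3(BJ)/def2-SVP in the gas phase that comes to -54.9 kcal/mol. The same minima show a reaction energy in electronic energy between the minima at the two ends of the path at B3LYP-D3(BJ)/def2-SVP in the gas phase that comes to -64.1 kcal/mol. The separate molecules give a reaction energy in electronic energy between the separate, relaxed molecules of the two sides at ωB97M-V/def2-TZVP//B3LYP-D3(BJ)/def2-SVP in the gas phase that comes to -60.3 kcal/mol. The blind forecast of -45.0 kcal/mol for the reaction energy in electronic energy between the separate, relaxed molecules of the two sides at ωB97M-V/def2-TZVP//B3LYP-D3(BJ)/def2-SVP in the gas phase lies 15.3 kcal/mol over the calculated value.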